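What does "the barrier" mean for this ring closure, when several numbers can be quoted for it?

Good question, and the place to begin is the drawing: `CCOC(=O)[C:1](=[CH2:4])[C:8](C(=O)OC)=[N+:2]=[N-:3]>>CCOC(=O)[C:1]1=[C:8](C(=O)OC)[N:2]=[N:3][CH2:4]1`. The carbon C8 carries a methyl ester group and is also the carbon of the diazo unit, with N2 and then N3 beyond it. Its neighbour C1 carries an ethyl ester group and is double-bonded to the methylene end C4. Follow the chain C4, C1, C8, N2, N3 and you can see its two ends meet. The bond C4-N3 forms, C1-C8 rises to a double bond, and C4-C1 and C8-N2 each drop to a single bond. The product has a five-membered ring, and both ester groups stay on it.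

As drawn, from left to right, this step is a 1,5-electrocyclisation of a vinyldiazo compound to a 3H-pyrazole.

What height should one look for, from the structures alone? The forecaster reasoned that the ester group on C8 would stabilise the diazo form and slow the closure. It thought that bending the diazo unit would cost energy at the transition state. The forecaster argued that an orbital-allowed motion should keep the barrier from being high. The forecaster expected a new carbon-nitrogen bond and a conjugated azo-alkene-diester system to pay for the lost diazo unit. It expected a downhill reaction that would release less than a plain vinyldiazo compound would.

To compare anything, we need one agreed way of counting. Energies are given in electronic energy at ωB97M-V/def2-TZVP//B3LYP-D3(BJ)/def2-SVP in the gas phase, unless something else is named, and a barrier is counted from the reactant at its lowest located minimum. For this saddle point the calculation gives a barrier of 30.9 kcal/mol in electronic energy above the reactant at its lowest located minimum at ωB97M-V/def2-TZVP//B3LYP-D3(BJ)/def2-SVP in the gas phase. The blind forecast of 20.0 kcal/mol for the barrier in electronic energy above the reactant at its lowest located minimum at ωB97M-V/def2-TZVP//B3LYP-D3(BJ)/def2-SVP in the gas phase lies 10.9 kcal/mol under the calculated value.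

That is one number for one saddle point, so let us vary the way of scoring it. The barrier in electronic energy above the reactant at its lowest located minimum in the gas phase, always with the saddle point and the minima on both sides as optimised at B3LYP-D3(BJ)/def2-SVP, comes to 31.2 kcal/mol at B3LYP-D3(BJ)/def2-SVP, 33.9 kcal/mol at M06-2X/6-31G(d), 31.2 kcal/mol at ωB97X-D/6-311+G(d,p), 33.0 kcal/mol at ωB97X-D/def2-SVP and 30.9 kcal/mol at ωB97M-V/def2-TZVP.

Each of these can also be read as a shift from the method that produced the geometries. Set against B3LYP-D3(BJ)/def2-SVP, M06-2X/6-31G(d)//B3LYP-D3(BJ)/def2-SVP raises the barrier, counted from the reactant at its lowest located minimum, by 2.7 kcal/mol, both in electronic energy in the gas phase. In the same way, set against B3LYP-D3(BJ)/def2-SVP, ωB97X-D/def2-SVP//B3LYP-D3(BJ)/def2-SVP raises the barrier, counted from the reactant at its lowest located minimum, by 1.8 kcal/mol, both in electronic energy in the gas phase. The third comparison is this: set against B3LYP-D3(BJ)/def2-SVP, ωB97X-D/6-311+G(d,p)//B3LYP-D3(BJ)/def2-SVP moves the barrier, counted from the reactant at its lowest located minimum, by 0.0 kcal/mol, which counts as about the same, both in electronic energy in the gas phase.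

The surroundings are the last thing varied. Acetonitrile comes first: going from the gas phase to a conductor-like polarizable continuum model of acetonitrile at B3LYP-D3(BJ)/def2-SVP, in electronic energy, lowers the barrier, counted from the reactant at its lowest located minimum, by 1.8 kcal/mol. Then, going from the gas phase to the SMD (solvation model based on density) continuum model of acetonitrile at B3LYP-D3(BJ)/def2-SVP, in electronic energy, lowers the barrier, counted from the reactant at its lowest located minimum, by 2.4 kcal/mol. Toluene comes next: going from the gas phase to a conductor-like polarizable continuum model of toluene at B3LYP-D3(BJ)/def2-SVP, in electronic energy, moves the barrier, counted from the reactant at its lowest located minimum, by 1.0 kcal/mol, which counts as about the same. Then, going from the gas phase to the SMD (solvation model based on density) continuum model of toluene at B3LYP-D3(BJ)/def2-SVP, in electronic energy, lowers the barrier, counted from the reactant at its lowest located minimum, by 1.2 kcal/mol.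

Finally, where does the step lead? The step has a reaction energy of 0.0 kcal/mol in electronic energy between the minima at the two ends of the path at B3LYP-D3(BJ)/def2-SVP in the gas phase. The calculation then reports a reaction energy of -6.7 kcal/mol in electronic energy between the minima at the two ends of the path at ωB97M-V/def2-TZVP//B3LYP-D3(BJ)/def2-SVP in the gas phase. The step also has a reaction energy of -5.5 kcal/mol in electronic energy between the separate, relaxed molecules of the two sides at ωB97M-V/def2-TZVP//B3LYP-D3(BJ)/def2-SVP in the gas phase. The blind forecast of -10.0 kcal/mol for the reaction energy in electronic energy between the separate, relaxed molecules of the two sides at ωB97M-V/def2-TZVP//B3LYP-D3(BJ)/def2-SVP in the gas phase lies 4.5 kcal/mol under the calculated value.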